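`[H]/N=C(/C)N/[NH+:6]=[C-:7]/[H].C=[CH2:9]`

Three atoms make up the ring in which the bonds change at the saddle point: C7, C9 and H9. C7 is the carbon that carries the formal negative charge in `[H]/N=C(/C)N/[NH+:6]=[C-:7]/[H]`, next to the positively charged N6. C9 and H9 are a carbon of `C=[CH2:9]` and one of the hydrogens on it.

What has to happen to reach `[H]/N=C(/C)N[NH:6][CH2:7][CH:9]=C`? C9-H9 breaks. C7-H9 forms and C7-C9 forms, both in the same step. C7 thereby takes up the hydrogen and the vinyl group that held it. The double bond of the ethene partner is still drawn double in the product. C7-N6, drawn double between the two charged atoms, drops to a single bond, and both formal charges are gone.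

At which level were the structures found, and from where is the climb counted? Here a convention is needed: the level is B3LYP-D3(BJ)/def2-SVP in the gas phase and the energies are given in electronic energy, unless something else is named; a barrier is counted from the separated molecules.

How high is the climb at the level of the geometries themselves? The calculation gives a 21.2 kcal/mol barrier in electronic energy above the separated molecules at B3LYP-D3(BJ)/def2-SVP in the gas phase.

How does the number move when the level changes while the structures are kept? The same functional, taken with the same basis set and with its correction term left off, comes next. The calculation gives a 24.6 kcal/mol barrier in electronic energy above the separated molecules at B3LYP/def2-SVP//B3LYP-D3(BJ)/def2-SVP in the gas phase. Set against the starting value, going from B3LYP-D3(BJ)/def2-SVP to B3LYP/def2-SVP//B3LYP-D3(BJ)/def2-SVP, in electronic energy in the gas phase, raises the barrier, counted from the separated molecules, by 3.4 kcal/mol.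

What does another functional with another basis set give? For the second functional the calculation gives a 27.6 kcal/mol barrier in electronic energy above the separated molecules at M06-2X/def2-TZVP//B3LYP-D3(BJ)/def2-SVP in the gas phase. Against the level of the geometries, going from B3LYP-D3(BJ)/def2-SVP to M06-2X/def2-TZVP//B3LYP-D3(BJ)/def2-SVP, in electronic energy in the gas phase, raises the barrier, counted from the separated molecules, by 6.4 kcal/mol.

And the third functional, with that same second basis set? Here the calculation gives a 28.0 kcal/mol barrier in electronic energy above the separated molecules at ωB97M-V/def2-TZVP//B3LYP-D3(BJ)/def2-SVP in the gas phase. As for the shift, going from B3LYP-D3(BJ)/def2-SVP to ωB97M-V/def2-TZVP//B3LYP-D3(BJ)/def2-SVP, in electronic energy in the gas phase, raises the barrier, counted from the separated molecules, by 6.9 kcal/mol.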